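`C[CH:8]=[O:3].C[N:7](C)[C:1](=O)O`

Four atoms make up the ring in which everything happens: N7, C1, O3 and C8. Two of them, C8 and O3, come from the aldehyde `C[CH:8]=[O:3]`, where they are joined by the carbonyl double bond. The other two, N7 and C1, come from the carbamic acid `C[N:7](C)[C:1](=O)O`, where the dimethylamino nitrogen is bonded to the carboxyl carbon.

What has to happen to reach `C[CH:8]([O:3][C:1](=O)O)[N:7](C)C`? In the product N7 sits on C8, and O3 is bonded to C1. The N7-C8 bond forms, the C1-O3 bond forms, and the N7-C1 bond breaks. C8-O3 drops to a single bond. The aldehyde ends up inserted between the nitrogen and the carboxyl carbon, and the whole reaction is `C[CH:8]=[O:3].C[N:7](C)[C:1](=O)O>>C[CH:8]([O:3][C:1](=O)O)[N:7](C)C`.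

Three questions are open. Where along the path does the transition state lie? How do the changing bonds stand there? And how high is the barrier?

Two conventions come before any number. For the bonds, bond orders are Wiberg bond orders in the IAO basis. For the energies, barriers are counted from the complex of the two partners; unless something else is named they are given in electronic energy, in the gas phase, at B3LYP-D3(BJ)/def2-SVP.

Do the bonds change in separate episodes or in a single one? In the calculation, along the path the bonds change in one stage.

Where is the top of the path? The search for the saddle point shows that the transition state lies at 40% of the stretch of the path in which the bonds change. Is that close to one end of the reaction when the bonds themselves are the yardstick? Here judged by how far the bond changes have come, the transition state is central.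

What do the four ring atoms look like at the top? The things to look at are the contact of the nitrogen with the aldehyde carbon, the contact of the aldehyde oxygen with the carboxyl carbon, and the bond that still ties the nitrogen to its old partner. In the optimised structure, at 40% of the stretch of the path in which the bonds change the electronic energy at B3LYP-D3(BJ)/def2-SVP in the gas phase is 42.6 kcal/mol above the complex of the two partners, with N7-C8 at 1.68 Å (bond order 0.68), C1-O3 at 1.96 Å (0.29), N7-C1 at 1.56 Å (0.77).

Which of the two new bonds has come further there? By the computed bond orders, at the transition state, C1-O3 is less advanced than N7-C8.

How high is the barrier, then? On the path's own surface the reaction has a barrier of 42.6 kcal/mol in electronic energy above the complex of the two partners at B3LYP-D3(BJ)/def2-SVP in the gas phase. A single-point energy on the same geometries gives a barrier of 39.7 kcal/mol in electronic energy above the complex of the two partners at ωB97M-V/def2-TZVP//B3LYP-D3(BJ)/def2-SVP in the gas phase.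

When does each bond pass the midpoint of its own change? For the nitrogen's new bond, N7-C8 reaches half of its change at 35% of the stretch of the path in which the bonds change. For the oxygen's new bond, C1-O3 reaches half of its change at 52% of that stretch, and for the bond that is given up, N7-C1 reaches half of its change at 55% of that stretch.

What remains to be done on the product side of the summit? The place to look now is the old link between the nitrogen and the carboxyl carbon, next to the two new bonds around it. Further along, at 74% of the stretch of the path in which the bonds change the electronic energy at B3LYP-D3(BJ)/def2-SVP in the gas phase is 23.6 kcal/mol above the complex of the two partners, with N7-C8 at 1.48 Å (bond order 0.96), C1-O3 at 1.42 Å (0.88), N7-C1 at 1.96 Å (0.26).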